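Two structures and a product: `O=c1o[cH:9][cH:7][cH:8][cH:4]1.CN(C)C(=O)[CH:6]=[CH2:2]>>CN(C)C(=O)[C@H:6]1[C@@H:4]2C(=O)O[C@@H:9]([CH:7]=[CH:8]2)[CH2:2]1`. The forecaster thought of a ring that would lend four carbons to a two-carbon partner. The step drawn here, read from left to right, is a Diels-Alder reaction of a 2-pyrone with an alkene. Partner A is `O=c1[cH:4][cH:8][cH:7][cH:9]o1`, which bears C4, C7, C8 and C9, and partner B is `[CH2:2]=[CH:6]C(=O)N(C)C`, which bears C2 and C6.

I read the drawing step by step. Partner A is a six-membered ring. Its ring oxygen joins the carbonyl carbon to C9. C4 sits on the other side of that carbonyl carbon. C8 and C7 lie between C4 and C9. Partner B ends in a methylene carbon, C2. Its other alkene carbon, C6, carries the dimethylamide group. Two bonds form: C4-C6 and C9-C2. C8-C7 rises to a double bond. C4-C8, C7-C9 and C6-C2 each drop to a single bond. The lactone ends up as a bridge across a new six-membered ring.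

Now I follow the forecaster. The forecaster mistakenly reasoned that the ring oxygen would push density onto C9; that oxygen in fact enriches C7 and C4, and C9 is the electrophilic end of the diene. It reasoned that the lactone carbonyl would pull density from C4, which is probably mistaken too, as that carbonyl draws π density mainly from C8 and C9. The forecaster argued that the amide carbonyl would draw density away from C2. It thought that C6 would be the less reactive end toward a nucleophile. From its mistaken picture of the ring, the forecaster concluded that C9 and C2 would make the matched pair. It expected C9-C2 to be well advanced at the transition state. It expected C4-C6 to lag and to stay stretched.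

Then the height of the barrier. The forecaster judged that the dimethylamide would be a weaker acceptor than an ester or an aldehyde. It reasoned that the ring would have to give up some delocalization. It thought that s-cis conjugation in partner B would temper the barrier somewhat. It guessed a barrier from these points, counted from the encounter complex. It reasoned that long bonds and mildly pyramidalized ring carbons would mark an early transition state.

Now the calculation, one item at a time. It finds a saddle point with a single imaginary frequency of 538i cm-1. Along the path the bonds change in one stage. I take the bond on the oxygen side now. The optimised structure has C9-C2 measuring 2.02 Å at the transition state. The forecast of 2.15 Å for C9-C2 is 0.13 Å longer than the calculated value and counts as a hit. Then the bond on the carbonyl side. Here the computed geometry shows C4-C6 measuring 2.39 Å. The forecast of 2.55 Å for C4-C6 is 0.16 Å longer than the calculated value.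

I want a scale for these two. The finished bonds appear as C9-C2 measuring 1.54 Å at the product end of the path and C4-C6 measuring 1.58 Å. What does the reaction coordinate itself do? Of the stretching of the two forming bonds in the imaginary mode, C9-C2 makes up 76%, and of the stretching of the two forming bonds in the imaginary mode, C4-C6 makes up 24%.

I need a second gauge. By bond order is meant the Wiberg bond order in the IAO basis, by charge the IAO charge, at B3LYP-D3(BJ)/def2-SVP. How far have the bonds come? The saddle point carries a C9-C2 bond order of 0.48 at the transition state and a C4-C6 bond order of 0.29. C9-C2 stands at 49% of its change in bond order, and C4-C6 stands at 31% of its change in bond order. On average the two forming bonds stand at 40% of their change in bond order. I also note a synchronicity of 0.78 at the transition state. The ring of partner A shows a C8-C7 bond order of 1.49 at the transition state, a C4-C8 bond order of 1.39 and a C7-C9 bond order of 1.30. Partner B shows a C6-C2 bond order of 1.42. As for where the saddle point sits, the blind forecast that the transition state would be early does not hold: the saddle point is central.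

Now I turn to the energy. Barriers are counted from the complex of the two partners; unless something else is named they are given in electronic energy, in the gas phase, at B3LYP-D3(BJ)/def2-TZVP//B3LYP-D3(BJ)/def2-SVP. Which orbital pair stands closest? The gap from the HOMO of partner B to the LUMO of partner A at B3LYP-D3(BJ)/def2-SVP, 4.6 eV, is smaller than the gap from the HOMO of partner A to the LUMO of partner B at B3LYP-D3(BJ)/def2-SVP, 5.7 eV. What does it cost to bend the partners into shape? The electronic distortion energy of partner A at B3LYP-D3(BJ)/def2-SVP in the gas phase, 21.9 kcal/mol, is larger than that of partner B, 10.5 kcal/mol. Against that cost stands an electronic interaction energy of -22.9 kcal/mol between the two distorted partners at the transition state at B3LYP-D3(BJ)/def2-SVP in the gas phase.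

Does a surrounding medium matter? Going from the gas phase to the SMD (solvation model based on density) continuum model of acetonitrile at B3LYP-D3(BJ)/def2-SVP, in electronic energy, raises the barrier, counted from the separated molecules, by 1.1 kcal/mol. I try the other medium. Going from the gas phase to the SMD (solvation model based on density) continuum model of toluene at B3LYP-D3(BJ)/def2-SVP, in electronic energy, moves the barrier, counted from the separated molecules, by 0.8 kcal/mol, which counts as about the same.

What about the whole step? The calculation ends with a reaction energy of -12.2 kcal/mol in electronic energy between the minima at the two ends of the path at B3LYP-D3(BJ)/def2-TZVP//B3LYP-D3(BJ)/def2-SVP in the gas phase. One question remains, and I have kept it for the end: how high is the barrier? The barrier in electronic energy above the complex of the two partners in the gas phase, always with the saddle point and the minima on both sides as optimised at B3LYP-D3(BJ)/def2-SVP, comes to 20.5 kcal/mol at B3LYP-D3(BJ)/def2-SVP, 17.3 kcal/mol at PBE0-D3(BJ)/def2-TZVP, 22.4 kcal/mol at ωB97M-V/def2-TZVP, 24.3 kcal/mol at ωB97X-D/def2-TZVP and 22.2 kcal/mol at B3LYP-D3(BJ)/def2-TZVP. The blind forecast of 19.0 kcal/mol for the barrier in electronic energy above the complex of the two partners at B3LYP-D3(BJ)/def2-TZVP//B3LYP-D3(BJ)/def2-SVP in the gas phase lies 3.2 kcal/mol under the calculated value. This step's reaction energy is better taken from ωB97M-V/def2-TZVP, which on the same geometries gives -23.5 kcal/mol.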